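Student: What happens to the three-membered ring in this step, and how far along is it at the transition state?

Tutor: How much of the breaking ring bond is still there at the top of the path? Let us read the drawing, `N#C[C:3]1(C#N)[CH2:6][N:9]1c1ccc(-c2ccccn2)cc1>>N#C[C-:3](C#N)[N+:9](c1ccc(-c2ccccn2)cc1)=[CH2:6]`, from left to right. On the left, C3, C6 and N9 make up a three-membered ring. C3 carries two cyano groups, C6 is a methylene carbon, and N9 bears a benzene ring with a pyridine ring at its para position. On the right the ring is gone: C3-C6 breaks, and no new bond is drawn. N9-C6 rises to a double bond, N9 has a formal plus charge and C3 a formal minus charge. The step drawn here, read from left to right, is a ring opening of an aziridine to an azomethine ylide.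

Three questions are open. How long is C3-C6 at the transition state, and how much bond order does it keep? Does N9-C6 show double-bond character there? Does the formal minus on C3 appear in its charge? By bond order is meant the Wiberg bond order in the IAO basis, by charge the IAO charge, at B3LYP-D3(BJ)/def2-SVP. The calculation starts from C3-C6 measuring 1.52 Å at the reactant end of the path. The optimised saddle structure has C3-C6 measuring 2.00 Å at the transition state and a C3-C6 bond order of 0.51. Its neighbouring bond shows an N9-C6 bond order of 1.23. C3-C6 stands at 57% of its change in bond order, and the transition state is central. The path has a single stage.

Now the charges: the calculation places C3 with a charge of 0.05 e at the reactant end of the path, and then C3 with a charge of -0.04 e at the transition state. Beside it stands C6 with a charge of -0.12 e at the reactant end of the path, and then C6 with a charge of -0.10 e at the transition state.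

How high is the climb to that saddle point? Energies are given in free energy (harmonic, 1 M) at ωB97M-V/def2-TZVP//B3LYP-D3(BJ)/def2-SVP in the gas phase, unless something else is named, and a barrier is counted from the minimum at the reactant end of the path. The calculation gives a barrier of 30.6 kcal/mol in free energy (harmonic, 1 M) above the minimum at the reactant end of the path at ωB97M-V/def2-TZVP//B3LYP-D3(BJ)/def2-SVP in the gas phase. Does a continuum model around the molecule move that barrier? Going from the gas phase to a conductor-like polarizable continuum model of acetonitrile at B3LYP-D3(BJ)/def2-SVP, in electronic energy, lowers the barrier, counted from the reactant at its lowest located minimum, by 1.8 kcal/mol. And where does the step end? The path closes with a reaction energy in free energy (harmonic, 1 M) between the minima at the two ends of the path at ωB97M-V/def2-TZVP//B3LYP-D3(BJ)/def2-SVP in the gas phase that comes to 6.1 kcal/mol.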